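`CC(C)/[CH:7]=[S+:2]/[O-:4].FC(F)(F)[C:3]#[CH:8]>>CC(C)[C@H:7]1[S:2][O:4][CH:8]=[C:3]1C(F)(F)F`

`O=[N+]([O-])c1ccc(/[CH:7]=[S+:2]/[O-:4])cc1.FC(F)(F)[C:3]#[CH:8]>>O=[N+]([O-])c1ccc([C@@H:7]2[S:2][O:4][CH:8]=[C:3]2C(F)(F)F)cc1`

As drawn, from left to right, either reaction is a 1,3-dipolar cycloaddition of a sulfine (a thiocarbonyl oxide) to an alkyne.

What stays the same in both reactions, the isopropyl member and the 4-nitrophenyl member alike, is the alkyne and the reacting core of the sulfine. The alkyne is a terminal one: C3 carries a trifluoromethyl group, C8 carries a hydrogen, and a triple bond joins the two. In the sulfine, C7 is double-bonded to S2, and S2 is joined to O4, with a formal positive charge on S2 and a formal negative charge on O4. Two bonds form, C7-C3 and O4-C8. As drawn, no bond breaks. C7-S2 drops to a single bond, and C3-C8 becomes a double bond. The one group that is changed sits directly on C7, an atom of the new bond C7-C3. The isopropyl member has a branched three-carbon group there, bound through its central carbon. The 4-nitrophenyl member has a benzene ring there, bound through one ring carbon, with a nitro group on the opposite ring carbon. Each product is a neutral five-membered ring of C7, S2, O4, C8 and C3, with sulfur and oxygen adjacent. In this ring, C7 carries a hydrogen and the varied group, C3 carries the trifluoromethyl group, and C8 keeps its hydrogen.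

Both members' barriers are counted from the separated molecules; which barrier is the lower is said only for gaps over 1.0 kcal/mol; no structure is optimised anew for either level: the geometries are those of B3LYP-D3(BJ)/def2-SVP; the barriers are told in electronic energy, in the gas phase.

The barriers at B3LYP-D3(BJ)/def2-SVP are 5.0 kcal/mol for the isopropyl member and 5.1 kcal/mol for the 4-nitrophenyl member: the two lie 0.1 kcal/mol apart, too close to call.

At ωB97M-V/def2-TZVP the barrier is 16.2 kcal/mol for the isopropyl member and 15.0 kcal/mol for the 4-nitrophenyl member; between the two lies a gap of 1.2 kcal/mol, the 4-nitrophenyl member being the lower.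

From B3LYP-D3(BJ)/def2-SVP to ωB97M-V/def2-TZVP the isopropyl member's barrier moves by +11.2 kcal/mol and the 4-nitrophenyl member's by +9.9 kcal/mol; the gap between the two, counted as the 4-nitrophenyl member's barrier less the isopropyl member's, changes from +0.1 kcal/mol to -1.2 kcal/mol, by 1.3 kcal/mol.

With 562 pairs of 457 reactions of this class counted, the median size of a barrier's move is 10.3 kcal/mol, that of a gap's move 0.5 kcal/mol; 1.1 kcal/mol or less holds for eight of ten gaps; of the 276 pairs whose gap is called at B3LYP-D3(BJ)/def2-SVP, the order is kept at ωB97M-V/def2-TZVP by 214, turned round by none and too close to call for 62; the count holds this pair too.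

With a further pair of the class in view, the gap at ωB97M-V/def2-TZVP is usually found within 1.1 kcal/mol of the gap at B3LYP-D3(BJ)/def2-SVP; a barrier by itself moves by 10.3 kcal/mol in the median, at least twice as far as a gap (0.5 kcal/mol); these numbers leave aside how near either level comes to the truth.

With 1.3 kcal/mol, the move of this pair's gap lies beyond the 1.1 kcal/mol that eight of ten keep; at B3LYP-D3(BJ)/def2-SVP the two are too close to call; at ωB97M-V/def2-TZVP the 4-nitrophenyl member has the lower barrier.

How often such an estimate holds was counted on some computed cases of the class; for further cases it may hold less often.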